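I start with the ring in which the bonds change. The step that holds it is `CS/[CH:1]=[CH:4]/[CH:5]=[CH2:3].CC(=O)OC[CH:7]=[O:9]>>CS[C@@H:1]1[CH:4]=[CH:5][CH2:3][O:9][C@@H:7]1COC(C)=O`. As drawn, from left to right, this step is a hetero-Diels-Alder reaction of a diene with a heterodienophile. At the saddle point the reacting atoms form a ring of six: C1, C4, C5, C3, O9 and C7. The shape of that transition state is endo, with the acetoxymethyl group as the reference group.

Now I read the drawing atom by atom. C1 carries the sulfur of the methylthio group. C3 is the methylene end of the diene. C7 is the aldehyde carbon, O9 is its oxygen, and the acetoxymethyl group stands on C7. Two bonds form. C1-C7 is a new bond. C3-O9 is the other new bond. C7-O9 drops to a single bond. C1-C4 drops to a single bond. C5-C3 drops to a single bond. C4-C5 rises to a double bond. The product is a six-membered ring with one oxygen in it. That settles the structures.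

Now the energies. The saddle point and the minima on both sides were optimised at B3LYP-D3(BJ)/def2-SVP. Every other level is a single point on those geometries. I have three questions. What does each of those levels do to the barrier? How high is the barrier at each level? What is the reaction energy at each level? One convention comes ahead of any number: here the level is B3LYP-D3(BJ)/def2-SVP in the gas phase, energies are told in electronic energy and a barrier is measured from the separated molecules, save where something else is named.

I take the shifts one functional after another, and within a functional one basis set after another. In the calculation, from B3LYP-D3(BJ)/def2-SVP to B3LYP/6-31G(d)//B3LYP-D3(BJ)/def2-SVP the barrier, counted from the separated molecules, rises by 12.3 kcal/mol; both barriers are in electronic energy in the gas phase. Same basis set, next functional: from B3LYP-D3(BJ)/def2-SVP to B3LYP-D3(BJ)/6-31G(d)//B3LYP-D3(BJ)/def2-SVP the barrier, counted from the separated molecules, moves by 0.3 kcal/mol: the two values count as about the same; both barriers are in electronic energy in the gas phase. Same basis set again, another functional: from B3LYP-D3(BJ)/def2-SVP to M06-2X/6-31G(d)//B3LYP-D3(BJ)/def2-SVP the barrier, counted from the separated molecules, rises by 1.8 kcal/mol; both barriers are in electronic energy in the gas phase. I stay with that functional and change the basis set: from B3LYP-D3(BJ)/def2-SVP to M06-2X/def2-TZVP//B3LYP-D3(BJ)/def2-SVP the barrier, counted from the separated molecules, rises by 6.7 kcal/mol; both barriers are in electronic energy in the gas phase. One functional remains: from B3LYP-D3(BJ)/def2-SVP to ωB97X-D/def2-SVP//B3LYP-D3(BJ)/def2-SVP the barrier, counted from the separated molecules, rises by 4.0 kcal/mol; both barriers are in electronic energy in the gas phase.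

That answers the question of the shifts. I turn to the heights themselves, in the same order, with the geometry's own level at the head. The barrier in electronic energy above the separated molecules in the gas phase, always with the saddle point and the minima on both sides as optimised at B3LYP-D3(BJ)/def2-SVP, comes to 16.9 kcal/mol at B3LYP-D3(BJ)/def2-SVP, 29.2 kcal/mol at B3LYP/6-31G(d), 16.6 kcal/mol at B3LYP-D3(BJ)/6-31G(d), 18.7 kcal/mol at M06-2X/6-31G(d), 23.6 kcal/mol at M06-2X/def2-TZVP and 20.9 kcal/mol at ωB97X-D/def2-SVP.

My last question concerns the two ends of the path. I begin at the geometry's own level, which yields a reaction energy that comes to -28.3 kcal/mol between the separate, relaxed molecules of the two sides, in electronic energy at B3LYP-D3(BJ)/def2-SVP in the gas phase. The first single point yields a reaction energy that comes to -19.1 kcal/mol between the separate, relaxed molecules of the two sides, in electronic energy at B3LYP/6-31G(d)//B3LYP-D3(BJ)/def2-SVP in the gas phase. The next one yields a reaction energy that comes to -28.6 kcal/mol between the separate, relaxed molecules of the two sides, in electronic energy at B3LYP-D3(BJ)/6-31G(d)//B3LYP-D3(BJ)/def2-SVP in the gas phase. Then comes a reaction energy that comes to -35.2 kcal/mol between the separate, relaxed molecules of the two sides, in electronic energy at M06-2X/6-31G(d)//B3LYP-D3(BJ)/def2-SVP in the gas phase. After it stands a reaction energy that comes to -28.5 kcal/mol between the separate, relaxed molecules of the two sides, in electronic energy at M06-2X/def2-TZVP//B3LYP-D3(BJ)/def2-SVP in the gas phase. The remaining level yields a reaction energy that comes to -33.7 kcal/mol between the separate, relaxed molecules of the two sides, in electronic energy at ωB97X-D/def2-SVP//B3LYP-D3(BJ)/def2-SVP in the gas phase.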